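A: The reactant `C[C@:8]1(C2CCC2)[CH:6]=[CH:9][CH2:4][S:1]1(=O)=O` is a five-membered ring holding one sulfur atom. S1 carries two oxygens and sits between C8 and C4. C8 bears a methyl group and a cyclobutyl group, and C4 is a plain methylene. C6 and C9 share the double bond of the ring.

B: Which bonds have to change?

A: C8-S1 breaks and C4-S1 breaks, and sulfur dioxide leaves. C8-C6 rises to a double bond, C9-C4 rises to a double bond, and C6-C9 drops to a single bond. The Z-alkene path written out: `C[C@:8]1(C2CCC2)[CH:6]=[CH:9][CH2:4][S:1]1(=O)=O>>C/[C:8](C1CCC1)=[CH:6]/[CH:9]=[CH2:4].O=[S:1]=O`.

B: Both paths share those bonds. Where is the fork, then?

A: In the name of the diene. The Z-alkene path ends in `[CH2:4]=[CH:9]/[CH:6]=[C:8](/C)C1CCC1` and the E-alkene path ends in `[CH2:4]=[CH:9]/[CH:6]=[C:8](\C)C1CCC1`. In the E-alkene the cyclobutyl group on C8 stands trans to C9. In the Z-alkene the methyl group on C8 stands trans to C9.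

B: What should the structures alone lead one to look for?

A: The forecaster pictured the ring carbons rotating in one concerted motion. It reasoned that one group on C8 would turn outward into open space and the other inward toward C4. It reasoned that the E-alkene path would turn the cyclobutyl group outward and the methyl group inward. The Z-alkene path would do the opposite. The forecaster assumed that the same bonds would break with the same orbital pattern on both paths. It judged that a cyclobutyl group would be less at home in the inward position than a methyl group, with its two ring arms unable to fold away. The forecaster expected that the E-alkene path would have the lower barrier, and it reasoned that this choice at C8 would fix the size of the gap.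

What follows is electronic energy at ωB97M-V/def2-TZVP on geometries from B3LYP-D3(BJ)/def2-SVP in the gas phase wherever nothing else is named, with each barrier counted from the reactant at its lowest located minimum. On the order of the barriers, the blind forecast that the E-alkene path would have the lower barrier holds: the barrier in electronic energy above the reactant at its lowest located minimum at ωB97M-V/def2-TZVP//B3LYP-D3(BJ)/def2-SVP in the gas phase on the Z-alkene path, 37.3 kcal/mol, is higher than that on the E-alkene path, 35.3 kcal/mol. The blind forecast of 2.5 kcal/mol for the gap by which the E-alkene path would lie below the other, both barriers taken in electronic energy above the reactant at its lowest located minimum at ωB97M-V/def2-TZVP//B3LYP-D3(BJ)/def2-SVP in the gas phase, came out 0.5 kcal/mol too large, which counts as a hit.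

B: What does that make of the two paths side by side?

A: The E-alkene path is favoured over the Z-alkene path, of the paths computed, and the barrier in electronic energy above the reactant at its lowest located minimum at ωB97M-V/def2-TZVP//B3LYP-D3(BJ)/def2-SVP in the gas phase of the E-alkene path lies 2.0 kcal/mol below that of the Z-alkene path.

B: And the transition states, where on the way do they stand?

A: Charges are IAO charges and bond orders are Wiberg bond orders in the IAO basis, at B3LYP-D3(BJ)/def2-SVP. The transition state is central in both paths.

B: Do the breaking bonds or the charges on C8, C4 and S1 tell the paths apart?

A: The two paths are about the same in the mean share of their change in bond order that the two breaking bonds have made, the charge on C8, the charge on C4, the charge on S1 and the synchronicity, all at the transition state.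

B: Then look at the two dienes and sulfur dioxide as separate molecules. What do the two sides of each reaction show?

A: For those separate molecules, the reaction energy in electronic energy between the separate, relaxed molecules of the two sides at ωB97M-V/def2-TZVP//B3LYP-D3(BJ)/def2-SVP in the gas phase on the E-alkene path, 18.0 kcal/mol, is lower than that on the Z-alkene path, 19.1 kcal/mol.

B: One more check on the two barriers: how do they stand at the level of the geometries?

A: There, the barrier in electronic energy above the reactant at its lowest located minimum at B3LYP-D3(BJ)/def2-SVP in the gas phase on the E-alkene path, 20.5 kcal/mol, is lower than that on the Z-alkene path, 23.1 kcal/mol.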